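The forecaster had the structures, the bonds that change, the level, the medium and the question asked; no number of the calculation reached it. The step as drawn is `[H]/[N:8]=[C:9](\C)N.C[C:1](=[NH:6])[CH3:3]>>C[C:1]#[N:6].C[C:9](N)([NH2:8])[CH3:3]`. Here partner A is `C[C:1]([CH3:3])=[NH:6]`, which bears C1, H6, C3 and N6, and partner B is `[H]/[N:8]=[C:9](\C)N`, which bears N8 and C9.

Partner A carries two methyl groups on C1, one of them C3, and C1 is doubly bonded to N6, which bears H6. Partner B has a double bond between C9 and N8, with a methyl group and an amino group on C9. Reading across the arrow, C3 moves from C1 to C9 and H6 moves from N6 to N8. C3-C1 and H6-N6 break, while C9-C3 and N8-H6 form, and the reacting atoms make up a ring of six atoms at the transition state. C9-N8 drops to a single bond, and C1 and N6 end up triply bonded. C9 ends as a saturated carbon carrying two amino groups and two methyl groups.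

The forecaster judged the methyl migration to be the demanding part of this step. The forecaster reasoned that a methyl group passing between two carbons would need a roughly planar arrangement with long partial bonds to both, and it argued that this alone would cost a great deal. The forecaster thought the proton shift between the two nitrogens would be cheap by comparison. It expected that shift to run ahead of the carbon motion. The forecaster judged C9 to be only a modest electrophile, since its amino group would push electron density into the double bond. The forecaster reasoned that the triple bond would supply the driving force, but it reasoned that this help would arrive late. The forecaster concluded that these costs would set the barrier. The forecaster pictured a central transition state overall. It expected the proton to have moved toward N8 and the methyl to stand about midway between C1 and C9, with both partial carbon-carbon bonds stretched.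

Now the energies. Barriers are counted from the separated molecules; unless something else is named they are given in electronic energy, in the gas phase, at ωB97M-V/def2-TZVP//B3LYP-D3(BJ)/def2-SVP. Between the two sides the calculation gives a reaction energy of -0.9 kcal/mol in electronic energy between the separate, relaxed molecules of the two sides at ωB97M-V/def2-TZVP//B3LYP-D3(BJ)/def2-SVP in the gas phase. The computed climb to the saddle point is a barrier in electronic energy above the separated molecules at ωB97M-V/def2-TZVP//B3LYP-D3(BJ)/def2-SVP in the gas phase that comes to 68.8 kcal/mol. The blind forecast of 58.0 kcal/mol for the barrier in electronic energy above the separated molecules at ωB97M-V/def2-TZVP//B3LYP-D3(BJ)/def2-SVP in the gas phase lies 10.8 kcal/mol under the calculated value. The path runs in one stage, and the saddle point has a single imaginary frequency of 463i cm-1.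

Next, the forming carbon-carbon bond. Against C9-C3 at 1.54 Å at the product end of the path, the calculation places C9-C3 at 2.50 Å at the transition state. The forecast of 2.25 Å for C9-C3 is 0.25 Å shorter than the calculated value. The bond from the proton to N8 comes next. The computed structure pairs N8-H6 at 1.02 Å at the product end of the path with N8-H6 at 1.06 Å at the transition state. The forecast of 1.25 Å for N8-H6 is 0.19 Å longer than the calculated value.

For the bonds that break, the reactant structures have C3-C1 at 1.51 Å at the reactant end of the path and H6-N6 at 1.04 Å. Next to them stand C3-C1 at 2.31 Å at the transition state and H6-N6 at 1.71 Å.

The charges are IAO charges and the bond orders are of Wiberg's kind, in the IAO basis, at B3LYP-D3(BJ)/def2-SVP. Across the ring, partner A has taken up 0.30 e of charge at the transition state, and partner B has given up 0.30 e of charge at the transition state. On C3 itself the calculation sets a charge of -0.42 e on C3 at the reactant end of the path beside a charge of -0.67 e on C3 at the transition state.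

How far have the four bonds come? C9-C3 stands at 27% of its change in bond order, and N8-H6 stands at 81% of its change in bond order. On the breaking side, C3-C1 stands at 69% of its change in bond order, and H6-N6 stands at 85% of its change in bond order. On average the four forming and breaking bonds stand at 65% of their change in bond order. The blind forecast that the transition state would be central does not hold: the transition state is late.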